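Two bonds have to form when the azide `COC(=O)[N:8]=[N+:9]=[N-:4]` meets the alkyne `CC(C)C[C:6]#[CH:2]`. The azide offers two nitrogen ends: N8, which bears the ester group, and the terminal N4. The alkyne offers two carbon ends: C6, which bears the branched alkyl chain, and C2, which bears hydrogen. No bond breaks in either drawing: C2 and C6 stay joined, N8, N9 and N4 stay joined, and the five atoms make up the ring of the product.

The ends can pair in two ways. The substituted carbon at substituted nitrogen path makes N8-C6 and N4-C2, as in `COC(=O)[N:8]=[N+:9]=[N-:4].CC(C)C[C:6]#[CH:2]>>COC(=O)[n:8]1[n:9][n:4][cH:2][c:6]1CC(C)C`. The substituted carbon at terminal nitrogen path makes N8-C2 and N4-C6, as in `COC(=O)[N:8]=[N+:9]=[N-:4].CC(C)C[C:6]#[CH:2]>>COC(=O)[n:8]1[n:9][n:4][c:6](CC(C)C)[cH:2]1`. How long are the new bonds at each transition state, how far have they come there, and how high is each barrier?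

Take the pairing of C6 with N8 and of C2 with N4. The reacting atoms form a ring of five atoms at its transition state. N8-C6 at the transition state of the substituted carbon at substituted nitrogen path, 2.29 Å, is longer than N4-C2, 2.11 Å. Distances alone leave open how much bonding has developed across these gaps. Bond orders are Wiberg bond orders in the IAO basis, at B3LYP-D3(BJ)/def2-SVP. On that measure, N8-C6 has made 19% of its change in bond order at the transition state of the substituted carbon at substituted nitrogen path, and N4-C2 has made 26% of its change in bond order.

The other pairing brings C2 to N8 and C6 to N4. N8-C2 at the transition state of the substituted carbon at terminal nitrogen path, 2.20 Å, is longer than N4-C6, 2.16 Å. For this saddle point too the bond orders come next: N8-C2 has made 22% of its change in bond order at the transition state of the substituted carbon at terminal nitrogen path, and N4-C6 has made 24% of its change in bond order.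

How high do the two saddle points stand? Both paths start from the same two molecules. Unless something else is named, an energy here is an electronic energy at ωB97M-V/def2-TZVP on geometries from B3LYP-D3(BJ)/def2-SVP in the gas phase and a barrier is counted from the separated molecules. In the calculation, the barrier in electronic energy above the separated molecules at ωB97M-V/def2-TZVP//B3LYP-D3(BJ)/def2-SVP in the gas phase on the substituted carbon at substituted nitrogen path, 20.0 kcal/mol, and that on the substituted carbon at terminal nitrogen path, 20.9 kcal/mol, are about the same.

Does that separate the two paths? The barrier in electronic energy above the separated molecules at ωB97M-V/def2-TZVP//B3LYP-D3(BJ)/def2-SVP in the gas phase of the substituted carbon at terminal nitrogen path and that of the substituted carbon at substituted nitrogen path lie 0.9 kcal/mol apart, which counts as about the same. The substituted carbon at substituted nitrogen path and the substituted carbon at terminal nitrogen path lie too close to name a winner.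

Where do the two transition states stand between the starting molecules and the rings? The transition state is early in both paths.

How do the two new bonds of the second pairing compare in their progress? At the transition state of the substituted carbon at terminal nitrogen path, N4-C6 and N8-C2 are about equally far along.

Each path ends in a ring of five atoms: `COC(=O)[n:8]1[n:9][n:4][cH:2][c:6]1CC(C)C` has the chain on the carbon next to N8, and `COC(=O)[n:8]1[cH:2][c:6](CC(C)C)[n:4][n:9]1` has it on the carbon next to N4. What separates these two products in energy? The reaction energy in electronic energy between the separate, relaxed molecules of the two sides at ωB97M-V/def2-TZVP//B3LYP-D3(BJ)/def2-SVP in the gas phase on the substituted carbon at substituted nitrogen path, -67.0 kcal/mol, and that on the substituted carbon at terminal nitrogen path, -67.3 kcal/mol, are about the same.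

One further question remains: how does the pair of barriers read at the geometry's own level? The barrier in electronic energy above the separated molecules at B3LYP-D3(BJ)/def2-SVP in the gas phase on the substituted carbon at terminal nitrogen path, 14.2 kcal/mol, is higher than that on the substituted carbon at substituted nitrogen path, 12.5 kcal/mol.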